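`C[C:1]1=[C:8](Cl)[C:5](=O)[C:7](=[O:3])[N:4]1C>>C/[C:1]([C:8](Cl)=[C:5]=O)=[N:4]\C.[C-:7]#[O+:3]`

`CCOC(=O)[C:8]1=[C:1](C)[N:4](C)[C:7](=[O:3])[C:5]1=[O:10]>>CCOC(=O)[C:8](/[C:1](C)=[N:4]/C)=[C:5]=[O:10].[C-:7]#[O+:3]`

As drawn, from left to right, either reaction is a loss of carbon monoxide from a pyrrole-2,3-dione to an imidoylketene.

What stays the same in the chloro member and the ethoxycarbonyl member is the core of the reactant: a five-membered ring of one nitrogen and four carbons, with two adjacent carbonyl groups, one ring carbon-carbon double bond and two methyl groups. Round the ring, N4 carries one methyl group and is bonded to C1 and C7; C1 carries the other methyl group and is double-bonded to C8; C5 and C7 are the carbonyl carbons, with O3 on C7, the carbonyl carbon bonded to N4. In each reaction, N4-C7 and C7-C5 break, and C7 leaves with O3 as carbon monoxide. In the open-chain product, N4-C1 rises to a double bond, C8-C1 drops to a single bond and C5-C8 rises to a double bond, which gives an imine at N4 and C1 and a ketene at C8 and C5; in the carbon monoxide, C7-O3 rises to a triple bond. The one group that differs stands on C8: a chlorine atom in the chloro member, an ethyl ester group in the ethoxycarbonyl member. C8 is an end of neither broken bond; it is bonded directly to C5, an end of C7-C5, and the group stays on C8 in the product.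

The kind of energy and the medium stay the same throughout: electronic energy, in the gas phase; two barriers that lie 1.0 kcal/mol or less apart count as too close to call; either member's barrier starts from the reactant at its lowest located minimum; each structure is the one optimised at B3LYP-D3(BJ)/def2-SVP, whatever the level of its energy.

For the chloro member the barrier at B3LYP-D3(BJ)/def2-SVP is 51.1 kcal/mol, for the ethoxycarbonyl member it is 48.1 kcal/mol: the two lie 3.0 kcal/mol apart, and the ethoxycarbonyl member has the lower barrier.

The barriers at ωB97M-V/def2-TZVP are 48.5 kcal/mol for the chloro member and 45.1 kcal/mol for the ethoxycarbonyl member; the ethoxycarbonyl member's is the lower by 3.4 kcal/mol.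

Set against B3LYP-D3(BJ)/def2-SVP, ωB97M-V/def2-TZVP moves the chloro member's barrier by -2.6 kcal/mol and the ethoxycarbonyl member's by -3.0 kcal/mol; the ethoxycarbonyl member's barrier less the chloro member's makes a gap of -3.0 kcal/mol before the change and of -3.4 kcal/mol after, a move of 0.4 kcal/mol.

With 202 pairs of 139 reactions of this class counted, barriers move by 2.7 kcal/mol in the median, gaps by 0.5 kcal/mol, each taken without its sign; in eight of ten pairs the gap moves by 1.0 kcal/mol at most; where the gap is called at B3LYP-D3(BJ)/def2-SVP, in 139 pairs, the order holds at ωB97M-V/def2-TZVP in 118, turns in none and is too close to call in 21; this pair is among those counted.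

For a further pair of this class, the gap at B3LYP-D3(BJ)/def2-SVP stands for the gap at ωB97M-V/def2-TZVP, give or take 1.0 kcal/mol in eight cases of ten; against a gap's 0.5 kcal/mol, a barrier's own median move is 2.7 kcal/mol: twice as much or more; what is counted is how the change of level carries through a pair, not the error of either level.

This pair's gap moves by 0.4 kcal/mol, within the 1.0 kcal/mol that eight of ten keep; the ethoxycarbonyl member has the lower barrier at B3LYP-D3(BJ)/def2-SVP and at ωB97M-V/def2-TZVP alike: the order holds.

How often such an estimate holds was counted on some computed cases of the class; for further cases it may hold less often.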